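`C/[CH:2]=[CH:9]\O.[H]/N=[C:8](/C)[N:6](C)O`

Start with the ring of four reacting atoms at the saddle point, C2, C9, N6 and C8, and with the reaction that brings them together: `C/[CH:2]=[CH:9]\O.[H]/N=[C:8](/C)[N:6](C)O>>[H]/N=[C:8](/C)[CH:2](C)[CH:9](O)[N:6](C)O`. The class of this step gathers steps that start from two molecules, drawn from a public data set and recomputed at one level, in each of which, as here, a carbon-carbon bond forms, a carbon-nitrogen bond forms, a carbon-nitrogen bond breaks and a carbon-carbon double bond becomes a single bond. For the class it counts which bonds change and which of them share an atom, nothing else in the molecules; no member has more than 10 non-hydrogen atoms.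

What are the two molecules? One is an enol, `C/[CH:2]=[CH:9]\O`, a chain of three carbons with its double bond between C2 and C9. C2 carries a methyl group and one hydrogen. C9 carries a hydroxyl group and one hydrogen, and you see the methyl and the hydroxyl drawn on the same side of the double bond. The other molecule is an amidine, `[H]/N=[C:8](/C)[N:6](C)O`. Its central carbon, C8, carries a methyl group, an imine nitrogen with its hydrogen, and N6 by a single bond. And N6? It carries a methyl group and a hydroxyl group, which gives you a nitrogen with three single bonds and no hydrogen on it.

Which bonds change? In the amidine, N6-C8 breaks. Between the two molecules, C8-C2 forms and N6-C9 forms. Which end of the double bond goes to which atom? C8 attaches to C2, the carbon with the methyl group, and N6 attaches to C9, the carbon with the hydroxyl group. And the double bond itself? C2-C9 drops to a single bond.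

What is new in the product, `[H]/N=[C:8](/C)[CH:2](C)[CH:9](O)[N:6](C)O`? You now have an open chain with two new single bonds. C2 bears C8 and C9 beside its methyl group and hydrogen. C9 bears the hydroxyl oxygen and N6 on one carbon, and C8 bears C2 in place of N6.

Measured from the separated molecules, the two barriers share one level, B3LYP-D3(BJ)/def2-SVP, which also gave geometries and harmonic frequencies; each gas counts as ideal, 1 atm, 298.15 K; in this class two molecules meet at the saddle point. From electronic to Gibbs free energy a barrier adds three changes: zero-point energy, thermal enthalpy, and entropy times minus the temperature. This step's barrier goes from 48.4 kcal/mol in electronic energy to 63.1 kcal/mol in free energy: by +14.7 kcal/mol. +14.9 kcal/mol is the entropy term by itself: where two molecules moved and turned freely, one unit does so at the saddle point, and the rest has become vibration. 210 of this class's steps give a median correction of +14.1 kcal/mol; their middle four fifths span +12.6 kcal/mol to +15.5 kcal/mol; the step told here lies inside that range. Adding 14.1 kcal/mol to the electronic barrier of each of these steps gave the one in free energy to within 1.5 kcal/mol in at least four cases in five: the margin to keep. 48.4 kcal/mol plus 14.1 kcal/mol makes 62.5 kcal/mol; computed: 63.1 kcal/mol; the gap, 0.6 kcal/mol, lies inside the margin.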